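`[CuH:5]<-1(<-[C:3]2N(C)C(C)=C(C)N2C)<-[CH:1](CNc2nc(NC(Nc3ccc(Cl)cc3)=O)ns2)=[CH2:4]1`

Next to the metal sit C3, a ring carbon flanked by nitrogens and carrying no hydrogen, then the hydrogen H5, and the alkene carbons C1 and C4, held side-on as one unit. Copper Cu5 holds all of them, and the rest of the substrate hangs from C1 as a side chain that ends in a chlorophenyl urea. C4 is the terminal carbon of the alkene, with only hydrogens on it. Here is the step, start and end: `[CuH:5]<-1(<-[C:3]2N(C)C(C)=C(C)N2C)<-[CH:1](CNc2nc(NC(Nc3ccc(Cl)cc3)=O)ns2)=[CH2:4]1>>[Cu:5](<-[C:3]1N(C)C(C)=C(C)N1C)[C@H:1](CNc1nc(ns1)NC(=O)Nc1ccc(Cl)cc1)[CH3:4]`

The step is an insertion of an alkene into a copper-hydrogen bond that leaves copper on the inner carbon. Read the atoms that move first. In the drawing C4-H5 forms while Cu5-H5 and Cu5-C4 break. C1 keeps its side chain and ends singly bonded to copper, and C4 ends as a methyl group carrying the former H5. The ligands on Cu5 at the start include a tetramethyl imidazolylidene carbene. That ring stays on copper through C3 from start to end. Energies and geometries were taken from the neural network potential OrbMol v2; OrbMol v2 approximates ωB97M-V/def2-TZVPD, and a small network trained at this level on similar steps corrected both geometries and energies.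

The drawing leaves some things open. Who picked the end of the alkene that takes H5? The drawing set the direction of addition, the calculation did not find it, and the direction with Cu5 on C4 is not told here. Did any other part of the molecule get a turn at copper? No other reactive group of the molecule was tested. What spin does the complex carry? All three points were calculated as singlets.

Now the shape, point by point. How much of the hydrogen transfer is done at the saddle? Cu5-H5 is 1.57 Å in the starting form and 1.62 Å at the top of the barrier. At the top of the barrier C4-H5 is 1.55 Å, in the final form 1.09 Å. Does C4 let go of copper at the same moment? Cu5-C4 stands at 2.03 Å at the top of the barrier, against 2.02 Å in the starting form and 3.04 Å in the final form. What happens to the alkene bond along the way? At the top of the barrier C1-C4 reads 1.45 Å; it is 1.39 Å in the starting form and 1.53 Å in the final form. Which carbons stay on copper once the step is done? In the final form Cu5-C1 comes to 1.95 Å, and at the top of the barrier Cu5-C3 is 1.92 Å, in the final form 1.93 Å.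

Then the energies, for the whole path. Gas-phase electronic energy is meant, counted from the starting minimum. From there the path takes a climb of 15.3 kcal/mol to the saddle point. The path was followed from one starting conformer. How does the step end? The step ends 19.2 kcal/mol below its start, and the final form sits behind a return barrier of 34.5 kcal/mol. Keep one point beside these energies. Zero-point energy is left out of the electronic energies, and a hydrogen moves in this step.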